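What sits on the reacting atoms in `C[C:6]#[C:8][C@@H:3](c1c(F)c(F)c(F)c(F)c1F)[O:1][S:2]C>>C[C:6](=[C:8]=[CH:3]c1c(F)c(F)c(F)c(F)c1F)[S@:2](C)=[O:1]`? C3 carries a hydrogen and the pentafluorophenyl ring besides O1 and C8. C6 carries a methyl group, and S2 carries the other methyl group. As drawn, from left to right, this step is a [2,3]-sigmatropic rearrangement of a propargylic sulfenate to an allenyl sulfoxide. What has to change on the way from left to right? C6-S2 forms and C3-O1 breaks. As drawn, O1-S2 rises to a double bond and C8-C3 rises to a double bond. C6-C8, drawn triple on the left, stands double on the right. At the saddle point the reacting atoms C3, O1, S2, C6 and C8 form a ring of five atoms.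

That saddle point and the minima on both sides were optimised at B3LYP-D3(BJ)/def2-SVP, and every other level here is a single point on those structures. What has to be known about this saddle point before an energy is quoted for it? Which level stands behind the number, and how far does the number differ at the others? Does the reaction energy keep its sign from level to level?

Unless something else is named, barriers are counted from the reactant at its lowest located minimum and given in electronic energy, in the gas phase, at B3LYP-D3(BJ)/def2-SVP. For this step the calculation finds a barrier that comes to 15.3 kcal/mol above the reactant at its lowest located minimum, in electronic energy at B3LYP-D3(BJ)/def2-SVP in the gas phase. The balance between the two ends of the step is a 0.8 kcal/mol reaction energy between the reactant and the product, each at its lowest located minimum, in electronic energy at B3LYP-D3(BJ)/def2-SVP in the gas phase.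

What does a single point at M06-2X/6-31G(d) make of the same structures? It yields a barrier that comes to 25.6 kcal/mol above the reactant at its lowest located minimum, in electronic energy at M06-2X/6-31G(d)//B3LYP-D3(BJ)/def2-SVP in the gas phase. For the two ends of the step it yields a 4.9 kcal/mol reaction energy between the reactant and the product, each at its lowest located minimum, in electronic energy at M06-2X/6-31G(d)//B3LYP-D3(BJ)/def2-SVP in the gas phase. How large is the shift in the barrier? With B3LYP-D3(BJ)/def2-SVP as the reference, M06-2X/6-31G(d)//B3LYP-D3(BJ)/def2-SVP gives a barrier, counted from the reactant at its lowest located minimum, that is 10.3 kcal/mol higher, in electronic energy in the gas phase.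

And what of PBE0-D3(BJ)/def2-TZVP, the remaining level? That single point returns a barrier that comes to 13.8 kcal/mol above the reactant at its lowest located minimum, in electronic energy at PBE0-D3(BJ)/def2-TZVP//B3LYP-D3(BJ)/def2-SVP in the gas phase. The balance between the two ends comes out as a -11.9 kcal/mol reaction energy between the reactant and the product, each at its lowest located minimum, in electronic energy at PBE0-D3(BJ)/def2-TZVP//B3LYP-D3(BJ)/def2-SVP in the gas phase. Which way does this barrier shift, and by how much? With B3LYP-D3(BJ)/def2-SVP as the reference, PBE0-D3(BJ)/def2-TZVP//B3LYP-D3(BJ)/def2-SVP gives a barrier, counted from the reactant at its lowest located minimum, that is 1.5 kcal/mol lower, in electronic energy in the gas phase.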